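As drawn in `CC(=O)N(C)[C@@H]1C[C@H:8]2[CH:3]=[CH:6][C@@H:5]1[C:7](=O)[O:9]2>>O=[C:7]=[O:9].CC(=O)N(C)[C@@H]1C[CH:8]=[CH:3][CH:6]=[CH:5]1`, C8 carries the ring oxygen O9 and stands next to the alkene carbon C3, while C5 carries the carbonyl carbon C7 and stands next to the other alkene carbon C6. The ring carbon beside C5 bears the amide nitrogen with its methyl and acetyl groups, and a methylene group lies beside C8. The amide group stands on no reacting atom.

As drawn, from left to right, this step is a retro-Diels-Alder loss of carbon dioxide from the bicyclic adduct of a 2-pyrone and an alkene.

Which bonds have to change? Two bonds break, C5-C7 and C8-O9, and C7 leaves with O9 and its carbonyl oxygen as carbon dioxide. C5-C6, C3-C8 and O9-C7 rise to double bonds, and C6-C3 drops to a single bond.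

What should the path look like? The forecaster reasoned that C8-O9 would stretch first because this polar ester bond would be comparatively weak. It expected the stronger carbon-carbon bond C5-C7 to lag behind. The forecaster pictured two stages through one transition state because these bond changes would be staggered. The forecaster judged that the saddle should sit roughly midway because the overall energy change should be small. The forecaster guessed a figure for the barrier as well.

Now the path itself, taken from the reactant end. Barriers are counted from the minimum at the reactant end of the path; unless something else is named they are given in electronic energy, in the gas phase, at B3LYP-D3(BJ)/def2-SVP. Bond orders are Wiberg bond orders in the IAO basis. At the two bonds C5-C7 and C8-O9, the calculation finds that at 1% of the stretch of the path in which the bonds change the electronic energy at B3LYP-D3(BJ)/def2-SVP in the gas phase is 6.1 kcal/mol above the minimum at the reactant end of the path, with C5-C7 at 1.52 Å (bond order 0.93), C8-O9 at 1.61 Å (0.82).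

Where does the transition state lie? The transition state comes at 51% of the stretch of the path in which the bonds change. As to position, the blind forecast that the transition state would be central holds: judged by how far the bond changes have come at the transition state, 53% on average (under 40% early, over 60% late), the transition state is central; the per cent of the stretch says where it lies on the way, which is another measure.

How high is that saddle? The calculation gives a barrier of 38.2 kcal/mol in electronic energy above the minimum at the reactant end of the path at ωB97M-V/def2-TZVP//B3LYP-D3(BJ)/def2-SVP in the gas phase. Beside it stands a barrier of 31.1 kcal/mol in electronic energy above the minimum at the reactant end of the path at B3LYP-D3(BJ)/def2-SVP in the gas phase. The blind forecast of 32.0 kcal/mol for the barrier in electronic energy above the minimum at the reactant end of the path at B3LYP-D3(BJ)/def2-SVP in the gas phase came out 0.9 kcal/mol too high, which counts as a hit.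

Do C5-C7 and C8-O9 change together or one after the other? C8-O9 reaches half of its change at 37% of the stretch of the path in which the bonds change, and C5-C7 reaches half of its change at 61% of that stretch. On the sequence, the blind forecast that C8-O9 would change before C5-C7 along the path holds: along the path C5-C7 lags behind C8-O9. For the shape of the path, the forecast that the path would run in two stages does not hold: along the path the bonds change in one stage.

What remains of C5-C7 and C8-O9 toward the far side of the stretch? At 97% of the stretch of the path in which the bonds change the electronic energy at B3LYP-D3(BJ)/def2-SVP in the gas phase is 11.3 kcal/mol above the minimum at the reactant end of the path, with C5-C7 at 2.35 Å (bond order 0.10), C8-O9 at 2.57 Å (0.02). The point at 97% of that stretch is not the path's end: its energy stands 18.7 kcal/mol above the minimum at the product end of the path. The step has a reaction energy of -7.4 kcal/mol in electronic energy between the minima at the two ends of the path at B3LYP-D3(BJ)/def2-SVP in the gas phase.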